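In `F[C:9]1=[CH:12][CH2:5][CH2:4][CH:6]=[CH:11]1.CN1C(=O)[CH:10]=[CH:1]C1=O>>F[c:9]1[cH:12][cH:5][cH:4][cH:6][cH:11]1.CN1C(=O)[CH2:10][CH2:1]C1=O`, the bonds to be made are H5-C10 and H4-C1, and the bonds to be broken are H5-C5 and C4-H4. As drawn, from left to right, this step is a transfer of two hydrogens from a dihydroarene to an alkene, drawn as one step. In the drawing, C5 and C4 are neighbours in the six-membered ring of `F[C:9]1=[CH:12][CH2:5][CH2:4][CH:6]=[CH:11]1`, each carrying two hydrogens, and fluorine stands on C9. C10 and C1 are the doubly bonded carbons of the five-membered ring of `CN1C(=O)[CH:10]=[CH:1]C1=O`, a ring with two carbonyl groups and a nitrogen that carries a methyl group. H5 passes from C5 to C10, and H4 passes from C4 to C1. C5-C4 gains double-bond character as the six-membered ring becomes the benzene ring of `Fc1ccccc1`. C10-C1 drops to a single bond, which gives `CN1C(=O)CCC1=O`.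

How high is the saddle point between these two sides, and what does the reaction energy come to? How far do those numbers differ from one level of theory to another? The saddle point and the minima on both sides were optimised at B3LYP-D3(BJ)/def2-SVP. What follows is electronic energy at B3LYP-D3(BJ)/def2-SVP in the gas phase wherever nothing else is named, with each barrier counted from the separated molecules. For this step the calculation finds a barrier of 14.8 kcal/mol in electronic energy above the separated molecules at B3LYP-D3(BJ)/def2-SVP in the gas phase. Beside it stands a reaction energy in electronic energy between the separate, relaxed molecules of the two sides at B3LYP-D3(BJ)/def2-SVP in the gas phase that comes to -42.7 kcal/mol.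

Every other level is a single point on those geometries. The first of them keeps the functional and changes the basis set, and it yields a barrier of 20.0 kcal/mol in electronic energy above the separated molecules at B3LYP-D3(BJ)/def2-TZVP//B3LYP-D3(BJ)/def2-SVP in the gas phase. In electronic energy in the gas phase, the change from B3LYP-D3(BJ)/def2-SVP to B3LYP-D3(BJ)/def2-TZVP//B3LYP-D3(BJ)/def2-SVP raises the barrier, counted from the separated molecules, by 5.2 kcal/mol. For the whole step, this single point gives a reaction energy in electronic energy between the separate, relaxed molecules of the two sides at B3LYP-D3(BJ)/def2-TZVP//B3LYP-D3(BJ)/def2-SVP in the gas phase that comes to -42.2 kcal/mol.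

The next single point returns to the first basis set under another functional, with a barrier of 11.7 kcal/mol in electronic energy above the separated molecules at PBE0-D3(BJ)/def2-SVP//B3LYP-D3(BJ)/def2-SVP in the gas phase. In electronic energy in the gas phase, the change from B3LYP-D3(BJ)/def2-SVP to PBE0-D3(BJ)/def2-SVP//B3LYP-D3(BJ)/def2-SVP lowers the barrier, counted from the separated molecules, by 3.1 kcal/mol. The step as a whole then has a reaction energy in electronic energy between the separate, relaxed molecules of the two sides at PBE0-D3(BJ)/def2-SVP//B3LYP-D3(BJ)/def2-SVP in the gas phase that comes to -43.9 kcal/mol.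

Three single points remain, all with one further functional and each with its own basis set. The first of these three has a barrier of 19.3 kcal/mol in electronic energy above the separated molecules at ωB97X-D/def2-SVP//B3LYP-D3(BJ)/def2-SVP in the gas phase. In electronic energy in the gas phase, the change from B3LYP-D3(BJ)/def2-SVP to ωB97X-D/def2-SVP//B3LYP-D3(BJ)/def2-SVP raises the barrier, counted from the separated molecules, by 4.5 kcal/mol. Its counterpart for the whole step is a reaction energy in electronic energy between the separate, relaxed molecules of the two sides at ωB97X-D/def2-SVP//B3LYP-D3(BJ)/def2-SVP in the gas phase that comes to -43.3 kcal/mol.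

The second of the three has a barrier of 24.1 kcal/mol in electronic energy above the separated molecules at ωB97X-D/def2-TZVP//B3LYP-D3(BJ)/def2-SVP in the gas phase. In electronic energy in the gas phase, the change from B3LYP-D3(BJ)/def2-SVP to ωB97X-D/def2-TZVP//B3LYP-D3(BJ)/def2-SVP raises the barrier, counted from the separated molecules, by 9.3 kcal/mol. For the whole step it gives a reaction energy in electronic energy between the separate, relaxed molecules of the two sides at ωB97X-D/def2-TZVP//B3LYP-D3(BJ)/def2-SVP in the gas phase that comes to -42.5 kcal/mol.

The third has a barrier of 22.8 kcal/mol in electronic energy above the separated molecules at ωB97X-D/6-311+G(d,p)//B3LYP-D3(BJ)/def2-SVP in the gas phase. In electronic energy in the gas phase, the change from B3LYP-D3(BJ)/def2-SVP to ωB97X-D/6-311+G(d,p)//B3LYP-D3(BJ)/def2-SVP raises the barrier, counted from the separated molecules, by 8.0 kcal/mol. The whole step here has a reaction energy in electronic energy between the separate, relaxed molecules of the two sides at ωB97X-D/6-311+G(d,p)//B3LYP-D3(BJ)/def2-SVP in the gas phase that comes to -42.5 kcal/mol.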